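`C1CC([C:1]#[N+:4][S-:6])C1.CC(C)(C)[C:3]#[CH:8]>>CC(C)(C)[c:3]1[c:1](C2CCC2)[n:4][s:6][cH:8]1`

`C[C:1]#[N+:4][S-:6].CC(C)(C)[C:3]#[CH:8]>>CC(C)(C)[c:3]1[c:1](C)[n:4][s:6][cH:8]1`

The two reactions drawn here belong to one class: read from left to right, each is a 1,3-dipolar cycloaddition of a nitrile sulfide to an alkyne.

What stays the same in both reactions is the alkyne, a terminal one: C8 carries a hydrogen and C3 carries a tert-butyl group. The reacting chain of the nitrile sulfide is also common to both, with C1 triply bonded to N4 and N4 singly bonded to S6, the formal positive charge on N4 and the formal negative charge on S6. In the cyclobutyl member and in the methyl member alike, two bonds form: C1-C3 joins the nitrile carbon to the substituted alkyne carbon, and S6-C8 joins sulfur to the terminal alkyne carbon. No bond breaks in either drawing; C1-N4 and C3-C8, drawn as triple bonds in the reactants, remain as bonds of the new ring. The one group that differs stands directly on C1, a reacting atom that gains a bond in C1-C3. In the cyclobutyl member this group is a four-membered carbon ring, attached through one of its ring carbons; in the methyl member it is a methyl group. Each product is an isothiazole, a five-membered ring of three carbons, one nitrogen and one sulfur. The tert-butyl group and the varied group end up on neighbouring ring carbons, C3 and C1.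

Both media are asked on one set of geometries, optimised in the gas phase; gaps of 1.0 kcal/mol or less are left uncalled; both members' barriers are counted from the separated molecules; the numbers compared are electronic energies at B3LYP-D3(BJ)/def2-SVP.

In the gas phase, the cyclobutyl member has a barrier of 11.0 kcal/mol and the methyl member one of 12.2 kcal/mol: the two lie 1.2 kcal/mol apart, and the cyclobutyl member has the lower barrier.

The barriers in a conductor-like polarizable continuum model of acetonitrile are 14.6 kcal/mol for the cyclobutyl member and 16.2 kcal/mol for the methyl member, a gap of 1.6 kcal/mol with the cyclobutyl member as the lower.

Between the gas phase and the conductor-like model of acetonitrile the two barriers move by +3.6 kcal/mol (the cyclobutyl member) and +4.0 kcal/mol (the methyl member); with its sign, as the methyl member's barrier less the cyclobutyl member's, the gap reads +1.2 kcal/mol and then +1.6 kcal/mol: a move of 0.4 kcal/mol.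

For the 312 pairs counted in this class, which 247 reactions make up, a barrier's move has a median size of 2.4 kcal/mol, a gap's move one of 0.2 kcal/mol, and eight of ten gaps move by no more than 0.6 kcal/mol; counted over the 99 pairs whose gap is called in the gas phase: the same order in the conductor-like model of acetonitrile in 75, the other order in none, too close to call in 24; the count holds this pair too.

Where a further pair of the class comes in, the gap in the conductor-like model of acetonitrile is usually found within 0.6 kcal/mol of the gap in the gas phase; a single barrier is another matter: its median move, 2.4 kcal/mol, is at least twice the gap's, 0.2 kcal/mol; what is counted is how the change of medium carries through a pair, not the error of the continuum model.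

Worked on this pair: a move of 0.4 kcal/mol, within the 0.6 kcal/mol that eight of ten keep; the order of the two holds, with the cyclobutyl member the lower in the gas phase as in the conductor-like model of acetonitrile.

How often such an estimate holds was counted on some computed cases of the class; for further cases it may hold less often.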